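Five atoms form the ring of the transition state, and every bond that the drawing changes lies within it. They carry their labels in the reaction `C[N:3]=[N+:4]=[N-:8].C/[CH:9]=[CH:6]\OC(F)(F)F>>C[N:3]1[N:4]=[N:8][C@@H:9](C)[C@H:6]1OC(F)(F)F`. The step drawn here, read from left to right, is a 1,3-dipolar cycloaddition of an azide to an alkene.

The ring holds N3, N4 and N8 from the azide and C6 and C9 from the alkene. In the azide, N3 bears the methyl group, N4 carries the positive formal charge and N8 the negative one. In the alkene, C6 bears the oxygen of the trifluoromethoxy group and C9 bears a methyl group, and these two substituents are drawn cis across the double bond. Two bonds form, N3-C6 and N8-C9, so the five-membered ring of the product closes. N3-N4 drops to a single bond. C6-C9 drops to a single bond as well. The product is drawn with stereocentres at C6 and C9.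

The structures leave three matters open, and a fourth concerns the end of the path. How high is the saddle point? How does that number respond when the same structures are passed to other levels of theory? What happens to it in a continuum solvent? And at what energy does the step end?

The first question needs a convention: energies are given in electronic energy at ωB97M-V/def2-TZVP//B3LYP-D3(BJ)/def2-SVP in the gas phase and a barrier is counted from the separated molecules, unless something else is named. The calculation places the step at a 20.7 kcal/mol barrier at ωB97M-V/def2-TZVP//B3LYP-D3(BJ)/def2-SVP in the gas phase, in electronic energy, above the separated molecules.

Turning to the level of theory, one set of structures, the saddle point and the minima on both sides as optimised at B3LYP-D3(BJ)/def2-SVP, gives a barrier in electronic energy above the separated molecules in the gas phase of 14.3 kcal/mol at B3LYP-D3(BJ)/def2-SVP, 20.0 kcal/mol at B3LYP/6-31G(d), 23.2 kcal/mol at M06-2X/def2-TZVP, 23.3 kcal/mol at ωB97X-D/def2-TZVP and 20.7 kcal/mol at ωB97M-V/def2-TZVP. The natural reference for these values is the level that produced the geometries. Against that reference, in electronic energy in the gas phase, the change from B3LYP-D3(BJ)/def2-SVP to B3LYP/6-31G(d)//B3LYP-D3(BJ)/def2-SVP raises the barrier, counted from the separated molecules, by 5.7 kcal/mol. On the same footing, in electronic energy in the gas phase, the change from B3LYP-D3(BJ)/def2-SVP to M06-2X/def2-TZVP//B3LYP-D3(BJ)/def2-SVP raises the barrier, counted from the separated molecules, by 8.9 kcal/mol. The third comparison runs alike: in electronic energy in the gas phase, the change from B3LYP-D3(BJ)/def2-SVP to ωB97X-D/def2-TZVP//B3LYP-D3(BJ)/def2-SVP raises the barrier, counted from the separated molecules, by 9.0 kcal/mol. These comparisons all stay on one fixed set of structures, and they carry no ranking of the levels.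

The medium comes next, with two continuum models for each of two solvents. In the first treatment, the barrier, counted from the separated molecules, rises by 2.0 kcal/mol on the way from the gas phase into a conductor-like polarizable continuum model of acetonitrile, at B3LYP-D3(BJ)/def2-SVP, in electronic energy. In the second, the barrier, counted from the separated molecules, moves by 0.4 kcal/mol on the way from the gas phase into the SMD (solvation model based on density) continuum model of acetonitrile, at B3LYP-D3(BJ)/def2-SVP, in electronic energy: the two values count as about the same. The other solvent receives the same pair of models. With the first of the pair, the barrier, counted from the separated molecules, rises by 1.1 kcal/mol on the way from the gas phase into a conductor-like polarizable continuum model of toluene, at B3LYP-D3(BJ)/def2-SVP, in electronic energy. With the second, the barrier, counted from the separated molecules, moves by 0.4 kcal/mol on the way from the gas phase into the SMD (solvation model based on density) continuum model of toluene, at B3LYP-D3(BJ)/def2-SVP, in electronic energy: the two values count as about the same.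

There remains the end of the path, the closed ring of the product. The step shows a -26.5 kcal/mol reaction energy at B3LYP-D3(BJ)/def2-SVP in the gas phase, in electronic energy, between the minima at the two ends of the path. The same path has a -32.2 kcal/mol reaction energy at ωB97M-V/def2-TZVP//B3LYP-D3(BJ)/def2-SVP in the gas phase, in electronic energy, between the minima at the two ends of the path.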